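The forecaster had two things in hand: the structures and the list of bonds that change. No computed length, energy or bond order lay in front of it. The step as drawn is this: `CC(C)[C@@H]1[C@@H]([N+](=O)[O-])[C@H:7]2[N:3]=[N:9][C@:8]1(C)[N:5]=[N:4]2>>CC(C)[C@@H]1[C@@H]([N+](=O)[O-])[CH:7]=[N:3][N:9]=[C:8]1C.[N:4]#[N:5]`. The step drawn here, read from left to right, is a retro-Diels-Alder loss of dinitrogen from the bicyclic adduct of an azine and an alkene.

What can anyone read off the drawing? C7 and C8 are the bridgeheads of a cage, and three bridges join them. One bridge is the doubly bonded pair N3 and N9, another is the doubly bonded pair N4 and N5, and the third is made of two saturated carbons. The carbon next to C7 bears the nitro group, and the carbon next to C8 bears the isopropyl group. C8 carries a methyl group, C7 a hydrogen. C8-N5 and N4-C7 break, and N4 and N5 leave as dinitrogen. C7-N3 and C8-N9 each rise to a double bond, while N3-N9 drops to a single bond. The organic product is a six-membered ring.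

What has to be known beyond that? Three things: how high the barrier is, how long the two breaking bonds are at the transition state, and where that transition state stands on the path.

The forecaster expected the step to be strongly downhill. It reasoned that the cage would open and that dinitrogen, with its very strong triple bond, would be set free. The forecaster concluded that such a step should reach its transition state early. The forecaster inferred a barrier to suit a cage that should decompose near room temperature. For the lengths, the forecaster thought that the groups on the carbon bridge would stay mostly out of the electronic events. The forecaster argued that the nitro group might make the C7 side slightly less willing to let go. The forecaster assumed that the methyl group on C8 would act as a mild donor and loosen the bond at C8 slightly sooner. Both C8-N5 and N4-C7 were expected to be clearly stretched at the transition state, with C8-N5 marginally the longer.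

What, then, does the energy of the step look like? The level is ωB97M-V/def2-TZVP//B3LYP-D3(BJ)/def2-SVP in the gas phase and the energies are given in electronic energy, unless something else is named; a barrier is counted from the reactant at its lowest located minimum. For the whole step the calculation reports a reaction energy in electronic energy between the separate, relaxed molecules of the two sides at ωB97M-V/def2-TZVP//B3LYP-D3(BJ)/def2-SVP in the gas phase that comes to -35.6 kcal/mol. And how high is the pass between the two sides? The computed path carries a barrier in electronic energy above the reactant at its lowest located minimum at ωB97M-V/def2-TZVP//B3LYP-D3(BJ)/def2-SVP in the gas phase that comes to 12.6 kcal/mol. The blind forecast of 19.0 kcal/mol for the barrier in electronic energy above the reactant at its lowest located minimum at ωB97M-V/def2-TZVP//B3LYP-D3(BJ)/def2-SVP in the gas phase came out 6.4 kcal/mol too high.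

Geometry is the next thing to ask about, beginning with the bond at the bridgehead that bears the methyl group. In the calculation the path runs from C8-N5 at 1.48 Å at the reactant end of the path to C8-N5 at 1.82 Å at the transition state. The forecast of 2.18 Å for C8-N5 came out 0.36 Å too long.

The bond at the other bridgehead comes next. The optimised structures give N4-C7 at 1.47 Å at the reactant end of the path and N4-C7 at 1.81 Å at the transition state. The forecast of 2.10 Å for N4-C7 came out 0.29 Å too long.

What motion runs through the saddle point? The optimised structure has a single imaginary frequency of 526i cm-1. Of the stretching of the two breaking bonds in the imaginary mode, C8-N5 makes up 50%.

How much of each bond is gone there? A distance leaves that open, and bond order is the measure to ask for. By bond order is meant the Wiberg bond order in the IAO basis, by charge the IAO charge, at B3LYP-D3(BJ)/def2-SVP. The calculation finds a C8-N5 bond order of 0.56 at the transition state and an N4-C7 bond order of 0.57. The same structure has a C8-N9 bond order of 1.23, a C7-N3 bond order of 1.27 and an N3-N9 bond order of 1.57. The departing pair of nitrogens stands with an N5-N4 bond order of 2.34.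

What of the charges on the atoms of the two breaking bonds? The calculation pairs N5 with a charge of -0.11 e at the reactant end of the path with N5 with a charge of -0.05 e at the transition state. Beside these stand N4 with a charge of -0.11 e at the reactant end of the path and N4 with a charge of -0.04 e at the transition state. The bridgehead with the methyl group appears as C8 with a charge of 0.15 e at the reactant end of the path and C8 with a charge of 0.17 e at the transition state. The other bridgehead appears as C7 with a charge of 0.01 e at the reactant end of the path and C7 with a charge of 0.00 e at the transition state.

Is there any sequence to the bond changes? Along the path C8-N5 and N4-C7 change together, and along the path the bonds change in one stage.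

Where, then, does the saddle point stand on the path? C8-N5 has made 43% of its change in bond order at the transition state, and N4-C7 has made 42% of its change in bond order. On average the two breaking bonds stand at 42% of their change in bond order. The blind forecast that the transition state would be early does not hold: the saddle point is central.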